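`C[C:3](=[CH2:7])[CH-:8][N+:1]#[C:2]CC#N>>C[C:3]1=[CH:8][N:1]=[C:2](CC#N)[CH2:7]1`

`COC(=O)c1ccc([C:2]#[N+:1][CH-:8][C:3](C)=[CH2:7])cc1>>COC(=O)c1ccc([C:2]2=[N:1][CH:8]=[C:3](C)[CH2:7]2)cc1`

The two reactions drawn here belong to one class: read from left to right, each is a 1,5-electrocyclisation of a C-vinyl nitrile ylide.

What stays the same in both reactions is the open chain that reacts: the methylene carbon C7 is doubly bonded to C3, which carries a methyl group and is joined to C8. C8 bears one hydrogen atom and the formal negative charge, and it is bonded to N1, which bears the formal positive charge and is triply bonded to C2. The same changes are drawn for both reactions. The new bond C2-C7 forms and closes a ring between the two ends of the chain. C3-C7 drops to a single bond, and C8-C3 rises to a double bond. The triple bond of the ylide appears as a double bond in each product. The two reactants differ in the group on C2. In the cyanomethyl member, C2 carries a methylene group bearing a cyano group; in the 4-(methoxycarbonyl)phenyl member, it carries a benzene ring with a methyl ester group at the para position. The changed group therefore stands directly on an atom that gains a bond, at one end of the new bond C2-C7. Each product is a neutral five-membered ring of four carbon atoms and one nitrogen atom. It holds one carbon-carbon double bond, one carbon-nitrogen double bond and a ring methylene group, and the changed group stands on the carbon of the carbon-nitrogen double bond.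

The level B3LYP-D3(BJ)/def2-SVP and the gas phase apply to every barrier here; the zero of both barriers is the reactant at its lowest located minimum; both kinds of energy are computed on one set of geometries, optimised at B3LYP-D3(BJ)/def2-SVP, with the harmonic frequencies from there; two barriers that lie 1.0 kcal/mol or less apart count as too close to call; a free energy here means 298.15 K and an ideal gas at 1 atm for every molecule. In electronic energy the calculation gives 15.2 kcal/mol for the cyanomethyl member and 12.6 kcal/mol for the 4-(methoxycarbonyl)phenyl member; between the two lies a gap of 2.6 kcal/mol, the 4-(methoxycarbonyl)phenyl member being the lower. The cyanomethyl member's barrier stands at 15.6 kcal/mol and the 4-(methoxycarbonyl)phenyl member's at 13.4 kcal/mol in free energy; the 4-(methoxycarbonyl)phenyl member's is the lower by 2.2 kcal/mol. Going from electronic energy to free energy, the barrier of the cyanomethyl member moves by +0.4 kcal/mol, that of the 4-(methoxycarbonyl)phenyl member by +0.8 kcal/mol; the gap between the two, counted as the 4-(methoxycarbonyl)phenyl member's barrier less the cyanomethyl member's, changes from -2.6 kcal/mol to -2.2 kcal/mol, by 0.4 kcal/mol. Over 112 counted pairs, made of 98 reactions of this class, the median size of a barrier's move is 0.8 kcal/mol, that of a gap's move 0.4 kcal/mol; 1.1 kcal/mol or less is the move of eight gaps in ten; of the 57 pairs whose gap is called in electronic energy, the order in free energy is the same in 43, the reverse in 1 and too close to call in 13; this pair is among those counted. Turning to a further pair of the class, take the gap in electronic energy as the estimate of the gap in free energy, usually to within 1.1 kcal/mol; against a gap's 0.4 kcal/mol, a barrier's own median move is 0.8 kcal/mol: twice as much or more; these numbers leave aside how near the harmonic treatment comes to the truth. With 0.4 kcal/mol, the move of this pair's gap lies within the allowance of 1.1 kcal/mol; and the order stands: the lower barrier is the 4-(methoxycarbonyl)phenyl member's in electronic energy and in free energy.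

How often such an estimate holds was counted on some computed cases of the class; for further cases it may hold less often.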